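`CC[CH:5]=[C:3]=O.CC(C)(C)[CH:1]=[C:2]=O`

Bonds to make: C5-C2 and C3-C1, both new on the right of `CC[CH:5]=[C:3]=O.CC(C)(C)[CH:1]=[C:2]=O>>CC[C@H:5]1[C:3](=O)[C@H:1](C(C)(C)C)[C:2]1=O`. The step drawn here, read from left to right, is a [2+2] cycloaddition of two ketenes to a cyclobutane-1,3-dione. On the left stand two separate molecules. In `CC[CH:5]=[C:3]=O`, C5 is the end carbon, carrying an ethyl group and one hydrogen, and it is doubly bonded to C3, which carries an oxygen by a double bond. In `CC(C)(C)[CH:1]=[C:2]=O`, C1 carries a tert-butyl group and one hydrogen and is doubly bonded to C2, which carries the other oxygen by a double bond. On the right stands one molecule, `CC[C@H:5]1[C:3](=O)[C@H:1](C(C)(C)C)[C:2]1=O`, whose ring has four members, all of them carbon. C5-C2 joins the ethyl-bearing carbon to the oxygen-bearing carbon of the other ketene, and C3-C1 pairs the oxygen-bearing carbon of the ethyl ketene with the tert-butyl-bearing carbon. C5-C3 drops to a single bond, and C1-C2 drops to a single bond as well. No bond is gone altogether, and nothing is split off. C3 and C2 are ketone carbons, across the ring from each other. C5 and C1 are stereocentres as drawn, but only in the cis/trans sense.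

The energies are electronic, in the gas phase; both levels are run on one set of geometries, from B3LYP-D3(BJ)/def2-SVP; each reaction energy is taken between the separate, relaxed molecules of the two sides. At B3LYP/def2-SVP this step's reaction energy is -24.6 kcal/mol; at B3LYP-D3(BJ)/def2-SVP it is -32.1 kcal/mol; the shift is -7.5 kcal/mol. For this class (52 counted steps), the same change of level shifts the reaction energy by -7.3 kcal/mol in the median, by -7.9 kcal/mol to -5.2 kcal/mol in eight of ten; not among those counted, this step lies inside that span. With a further step of this class in hand, the reaction energy at B3LYP-D3(BJ)/def2-SVP is estimated as the one at B3LYP/def2-SVP less 7.3 kcal/mol, give or take 2.1 kcal/mol, as far as that span reaches from the median; that margin is on the change of level alone. Worked on this step, -24.6 kcal/mol less 7.3 kcal/mol makes -31.9 kcal/mol, against -32.1 kcal/mol at B3LYP-D3(BJ)/def2-SVP, a gap of 0.2 kcal/mol, inside the margin.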